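The forecaster pictured a four-centre fragmentation on seeing the structures. It reasoned that all the bond changes would be tied together through one small ring of reacting atoms. The forecaster argued that the oxygen would have to approach the imine carbon obliquely while two single bonds stretch, and that weak orbital overlap would give nothing back in return. The forecaster thought that the amino group would steady positive character growing on its carbon, and that the imine nitrogen would take up electron density as the oxygen adds. The forecaster judged that these two helps would bring the barrier down somewhat, but that the loss of a strong carbon-carbon bond and the cramped ring should outweigh them. The forecaster inferred that the forming carbon-oxygen bond would still be long at the transition state, and that the breaking carbon-carbon bond would be stretched beyond a normal single bond. The forecaster reasoned that the carbon-carbon bond would have to be largely broken before the new bond gained strength, and that the reaction should release no great energy. The forecaster concluded that the transition state would be central.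

The structures themselves can be read as follows. The reactant is `[H]/N=[C:1](/C)[C@@:3](C)(N)[CH2:6][OH:9]`. In it the imine carbon C1 is bonded to the quaternary carbon C3, which carries a methyl group, an amino group and the methylene carbon C6. The hydroxyl oxygen O9 sits on C6. The products are `C[C:3](N)=[CH2:6]` and `[H]/N=[C:1](/C)[OH:9]`. Between reactant and products C1-O9 forms, C3-C1 breaks and C6-O9 breaks, while C3-C6 rises to a double bond. The four atoms C1, C3, C6 and O9 make up the ring of the transition state.

For the geometry of that ring the calculation gives lengths of 1.72 Å for C1-O9 and 1.91 Å for C3-C1 and 1.93 Å for C6-O9 at the transition state. A word on terms is needed next: by bond order is meant the Wiberg bond order in the IAO basis, by charge the IAO charge, at B3LYP-D3(BJ)/def2-SVP on the data set's geometries. The calculation gives a C1-O9 bond order of 0.56 at the transition state, a C3-C1 bond order of 0.50 and a C6-O9 bond order of 0.42. For the bond that becomes the double bond of the enamine it gives a C3-C6 bond order of 1.26. On the two breaking bonds: the bond order of C3-C1 at the transition state, 0.50, is larger than that of C6-O9, 0.42. On the two bonds to oxygen: at the transition state, C6-O9 and C1-O9 are about equally far along. On the ring as a whole: on average the three forming and breaking bonds stand at 52% of their change in bond order at the transition state, and the calculation gives a synchronicity of 0.95 at the transition state. The charges at the two atoms of the forming bond come out as 0.29 e on C1 at the transition state and -0.56 e on O9.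

The question of height remains, and for it a convention is needed: the level is B3LYP-D3/TZVP in the gas phase and the energies are given in electronic energy, unless something else is named; a barrier is counted from the reactant as the data set optimised it on its own. The saddle point and the energies, at B3LYP-D3/TZVP, come from the RGD1 data set, which assigned the saddle point to this reaction with a trained classifier and reports no path followed from it at a DFT level; ours, on the data set's geometries, are the bond orders and charges, at B3LYP-D3(BJ)/def2-SVP. For the fragmentation the calculation gives a 77.1 kcal/mol barrier in electronic energy at B3LYP-D3/TZVP in the gas phase (above the reactant as the data set optimised it on its own). For the balance of the two sides it gives a reaction energy in electronic energy at B3LYP-D3/TZVP in the gas phase (between the molecules of the two sides, each as the data set optimised it on its own) that comes to 4.6 kcal/mol. For the way back, in which the two fragments join again, it gives a reverse barrier in electronic energy at B3LYP-D3/TZVP in the gas phase (above the separate products, each as the data set optimised it on its own) that comes to 72.5 kcal/mol.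

The verdicts can now be taken item by item. On the barrier: the blind forecast of 55.0 kcal/mol for the barrier in electronic energy at B3LYP-D3/TZVP in the gas phase (above the reactant as the data set optimised it on its own) lies 22.1 kcal/mol under the calculated value. On the forming bond: the blind forecast of 2.05 Å for C1-O9 at the transition state is 0.33 Å longer than the calculated value. On the breaking carbon-carbon bond: the forecast of 2.15 Å for C3-C1 is 0.24 Å longer than the calculated value. On the position of the saddle point: the blind forecast that the transition state would be central holds: the saddle point is central.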